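The methyl member is drawn as `C/[N:5]=[N+:4](\C)[N-:1]C.N#CC[C:9]#[CH:6]>>C[N:5]1[N:4](C)[N:1](C)[C:9](CC#N)=[CH:6]1`, and the trifluoroacetyl member as `C/[N:5]=[N+:4](\C)[N-:1]C(=O)C(F)(F)F.N#CC[C:9]#[CH:6]>>C[N:5]1[N:4](C)[N:1](C(=O)C(F)(F)F)[C:9](CC#N)=[CH:6]1`.

Each of the two reactions drawn here, read from left to right, is a 1,3-dipolar cycloaddition of an azimine to an alkyne.

What stays the same in both is the alkyne `[CH:6]#[C:9]CC#N`, whose terminal carbon is C6 and whose inner carbon, C9, carries a methylene group bearing a cyano group. Also common to both is the azimine chain of three nitrogen atoms, N5, N4 and N1. N5 carries a methyl group and is joined to N4 by a double bond; N4 carries a methyl group and the formal positive charge; N1 carries the formal negative charge. In the methyl member and the trifluoroacetyl member alike, two bonds form, N5-C6 and N1-C9, and no bond breaks in the drawing. N5-N4 drops to a single bond, and C6-C9, a triple bond in the alkyne, is drawn as a double bond in the product. The cyano group and its methylene stand outside the reacting atoms. The one group that is changed is the group on N1: a methyl group in the methyl member, and in the trifluoroacetyl member a trifluoroacetyl group, attached through its carbonyl carbon, which bears the trifluoromethyl group. N1 gains a bond in the reaction, so the changed group sits directly on a reacting atom. Each product, `C[N:5]1[CH:6]=[C:9](CC#N)[N:1](C)[N:4]1C` for the methyl member and `C[N:5]1[CH:6]=[C:9](CC#N)[N:1](C(=O)C(F)(F)F)[N:4]1C` for the trifluoroacetyl member, is a neutral five-membered ring of N5, N4, N1, C9 and C6, with no formal charges. Its three adjacent nitrogen atoms each keep their substituent, and C9 keeps the methylene group with its cyano group.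

The energies in both media rest on the geometries optimised in the gas phase; electronic energy and the level B3LYP-D3(BJ)/def2-SVP apply to every barrier here; for either member a barrier is the height above the separated molecules; at 1.0 kcal/mol or less a gap counts as too close to call. In the gas phase the barrier is 11.6 kcal/mol for the methyl member and 2.1 kcal/mol for the trifluoroacetyl member; the gap is 9.5 kcal/mol, and the lower barrier is the trifluoroacetyl member's. In a conductor-like polarizable continuum model of acetonitrile one finds a barrier of 15.7 kcal/mol for the methyl member and of 9.1 kcal/mol for the trifluoroacetyl member: the trifluoroacetyl member has the lower barrier, by 6.6 kcal/mol. The methyl member's barrier moves by +4.1 kcal/mol from the gas phase to the conductor-like model of acetonitrile, the trifluoroacetyl member's by +7.0 kcal/mol; the gap, the trifluoroacetyl member's barrier less the methyl member's, goes from -9.5 kcal/mol to -6.6 kcal/mol: a move of 2.9 kcal/mol. Across 354 counted pairs of 297 reactions in this class, a gap moves by 1.1 kcal/mol in the median where a barrier moves by 3.7 kcal/mol (sizes alone), and by 2.1 kcal/mol or less in eight pairs of ten; taken over the 213 pairs whose gap is called in the gas phase: the same order in the conductor-like model of acetonitrile in 173, the other order in 2, too close to call in 38; this pair is among those counted. As for a further pair of this class, carry the gap over from the gas phase to the conductor-like model of acetonitrile unchanged and allow 2.1 kcal/mol, which covers eight cases of ten; the barriers themselves move at least twice as far: 3.7 kcal/mol in the median against 1.1 kcal/mol; how true the continuum model is lies outside these numbers. For this pair the gap's move is 2.9 kcal/mol: beyond the 2.1 kcal/mol that covers eight cases of ten; and the order stands: the lower barrier is the trifluoroacetyl member's in the gas phase and in the conductor-like model of acetonitrile.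

How often such an estimate holds was counted on some computed cases of the class; for further cases it may hold less often.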